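The bonds to be made and broken in `N#Cc1ccc([CH2:6][CH2:4][O:1][CH:3]=[O:9])cc1>>N#Cc1ccc([CH:6]=[CH2:4])cc1.[O:1]=[CH:3][OH:9]` are three: H6-O9 forms, while H6-C6 and C4-O1 break. The step drawn here, read from left to right, is an ester pyrolysis (syn elimination of an acid from a carboxylic or carbonic ester). The reactant `N#Cc1ccc([CH2:6][CH2:4][O:1][CH:3]=[O:9])cc1` is a formate ester. Its alkyl oxygen O1 is bonded to the formyl carbon C3, which bears one hydrogen and the carbonyl oxygen O9. O1 also carries a two-carbon chain: C4, the methylene carbon next to O1, is bonded to C6, a second methylene carbon, and C6 is bonded to a benzene ring. That ring bears a cyano group para to the chain and no other substituent. C6 holds two hydrogens, and H6 is the one that transfers; neither hydrogen on C4 is among the reacting atoms. The hydrogen H6 passes from C6 to O9. Between these two atoms lie C4, O1 and C3, so the chain of reacting atoms runs C6, C4, O1, C3, O9, and H6 links its two ends. At the saddle point, H6, C6, C4, O1, C3 and O9 form a ring of six atoms. In the same step, C6-C4 rises to a double bond, O1-C3 rises to a double bond and C3-O9 drops to a single bond. The new carbon-carbon double bond makes C6 and C4 the vinyl group of `[CH2:4]=[CH:6]c1ccc(C#N)cc1`, and the ring with its cyano group stays as drawn. The second product, `[O:1]=[CH:3][OH:9]`, is formic acid, in which C3 bears O1 as its carbonyl oxygen and O9 as a hydroxyl oxygen holding the former H6. On geometries from B3LYP-D3(BJ)/def2-SVP throughout: electronic energies in the gas phase, with barriers from the reactant at its lowest located minimum. This step's barrier reads 44.8 kcal/mol at B3LYP-D3(BJ)/def2-SVP and 49.4 kcal/mol at ωB97M-V/def2-TZVP, a move by +4.6 kcal/mol. Its class, 95 steps computed alike, has a median of +4.6 kcal/mol for that change, with eight of ten from +3.4 kcal/mol to +6.2 kcal/mol: this step lies inside that span. Add the class's median to a barrier at B3LYP-D3(BJ)/def2-SVP: in eight of ten or more of these steps the sum lay within 1.6 kcal/mol of the barrier at ωB97M-V/def2-TZVP; on a next step of the class allow for as much. For this step the sum is 49.4 kcal/mol and the barrier at ωB97M-V/def2-TZVP 49.4 kcal/mol: 0.0 kcal/mol apart, within the allowance; without the median added the miss is 4.6 kcal/mol; this step is itself among the 95 steps counted.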